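`O/C=[C:9](/O)[C:3](=[CH2:2])[NH2:1]`

Take the bonds C9-C2 and C9-C3, one to be made and one to be broken, and read them off the reaction as drawn: `O/C=[C:9](/O)[C:3](=[CH2:2])[NH2:1]>>O/C=[C:9](/O)[CH2:2][C-:3]=[NH2+:1]`. The steps of its class are taken from two public data sets and computed anew: those in which the same pattern of bonds between the same elements forms, breaks and changes in order.

What is the reactant? You have a chain of four carbons with two double bonds: the terminal methylene C2 is doubly bonded to C3, C3 is singly bonded to C9, and C9 is doubly bonded to an unlabelled carbon. C3 carries an amino group through N1, while C9 and the unlabelled carbon each carry a hydroxyl group.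

So what has to happen? C9-C2 forms and C9-C3 breaks. Notice what C9 carries with it: its hydroxyl group and the unlabelled carbon, still doubly bonded to it. Two further bonds change in the same step. C3-C2 drops to a single bond, and C3-N1 rises to a double bond.

And the hydrogens? None of them changes place: C2 keeps its two, N1 keeps its two, and both hydroxyl groups stay on their carbons.

What is new in the product? C2 is now a methylene linking C9 to C3. C3 bears nothing beyond C2 and N1, and it has a formal negative charge, while N1 has a formal positive charge. You can check that the molecule stays neutral overall.

What does the saddle point look like? Three of the four labelled atoms form a ring there: C9, C2 and C3, joined by the bonds C9-C2, C9-C3 and C3-C2. C3-N1 lies outside that ring.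

On geometries from B3LYP-D3(BJ)/def2-SVP throughout: electronic energies in the gas phase, with barriers from the minimum at the reactant end of the path. Between B3LYP/def2-SVP and B3LYP-D3(BJ)/def2-SVP this step's barrier moves by +0.1 kcal/mol: from 59.4 kcal/mol to 59.5 kcal/mol. In its class, 116 steps computed alike, the same change comes to -0.1 kcal/mol in the median and to between -0.6 kcal/mol and +0.3 kcal/mol in eight of ten: this step lies inside that span. A small median move, -0.1 kcal/mol: what counts on a next step of this class computed alike is the allowance, 0.5 kcal/mol around the barrier at B3LYP/def2-SVP with the median added: it held in eight of ten or more of these steps. For this step too the sum came within the allowance: 59.3 kcal/mol, 0.2 kcal/mol from its barrier at B3LYP-D3(BJ)/def2-SVP; with nothing added the two barriers lie 0.1 kcal/mol apart; this step is one of the 116 steps counted.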